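In `C/[C:5](C1CC1)=[S+:7]\[O-:6].c1coc([C:2]#[CH:9])n1>>C[C@@:5]1(C2CC2)[S:7][O:6][CH:9]=[C:2]1c1ncco1`, which bonds change, and how high is the barrier?

Start with what sits on each reacting atom. C5 carries a methyl group and a cyclopropyl ring, and it is double-bonded to S7. S7 bears a formal positive charge and is bonded to O6, which bears a formal negative charge. That gives a chain of three atoms with carbon at one end and oxygen at the other. In the partner, a triple bond joins C2 and C9. C2 bears the oxazole ring, attached through the ring carbon that lies between the ring oxygen and the ring nitrogen, and C9 bears a hydrogen.

Now compare the two sides as drawn. The product has a new bond from C5 to C2 and a new bond from O6 to C9. The carbon end of the chain has therefore gone to the alkyne carbon with the oxazole ring, and the oxygen end to the alkyne carbon with the hydrogen. Two bonds form, C5-C2 and O6-C9, in the same step. C5-S7 drops to a single bond, and the formal charges on S7 and O6 are gone from the drawing. The triple bond between C2 and C9 appears as a double bond in the product.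

The product contains a ring of five atoms: C5, S7, O6, C9 and C2. C5 now holds four different groups, namely the methyl group, the cyclopropyl ring, S7 and C2, and the product is drawn with one configuration at that carbon. The oxazole ring is unchanged and stays on C2. At the saddle point, the reacting atoms form a ring of five atoms.

Each number in a solvent rests on single points at the gas-phase geometries, in electronic energy at B3LYP-D3(BJ)/def2-SVP, and is set against the gas phase; the barrier is counted from the complex of the two partners; up to 0.5 kcal/mol counts as about the same. For this step, the calculation finds a barrier of 18.2 kcal/mol in the gas phase. For acetonitrile, the conductor-like model raises the barrier by 1.2 kcal/mol; SMD raises it by 0.6 kcal/mol. For toluene, the conductor-like model raises the barrier by 0.7 kcal/mol; SMD raises it by 0.4 kcal/mol: the second counts as about the same as in the gas phase. Acetonitrile and toluene leave the barrier about where the other does, 0.5 kcal/mol apart, both in the conductor-like model. Charges are IAO charges. The labelled atoms are C5, the carbon with the methyl group and the cyclopropyl ring; S7 and O6 of the chain; and the alkyne carbons C2 and C9; at them C5-C2 and O6-C9 form, C5-S7 drops to a single bond, and C2-C9 goes from a triple to a double bond. Signs aside, the labelled atoms bear 0.49 e less charge at the transition state than at the reactant end of the path. Of every 100 steps computed alike whose labelled atoms bear over 0.10 e less charge, signs aside, at the transition state, acetonitrile in the conductor-like model lowers the barrier in 31, leaves it about the same in 35 and raises it in 34: this step is one of the 34 with the higher barrier; in SMD acetonitrile raises this step's barrier. The def2-SVP basis is too small for the bonds of oxidised sulfur. B3LYP-D3(BJ)/def2-SVP puts this step's gas-phase barrier too low: on the same geometries ωB97M-V/def2-TZVP gives 26.7 kcal/mol.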